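How close can somebody come to the barrier and the transition state of this step with only the structures to go on?

Let us begin with what the forecaster could see, and what not. It saw the two structures, the bonds that change, the level and the medium, and it saw no number of the calculation. You can look at the same drawing: `C/[CH:1]=[CH:3]/[CH2:7][O:8]/[CH:9]=[CH:2]\c1cccc(F)c1>>C[C@@H:1]([CH:3]=[CH2:7])[C@H:2](c1cccc(F)c1)[CH:9]=[O:8]`. As drawn, from left to right, this step is a Claisen-type [3,3]-sigmatropic rearrangement of an allyl vinyl or allyl aryl ether, sulfide or amine.

Read the left side slowly. The methyl group stands on C1, and C1 is double-bonded to C3. C3 is joined to C7, and C7 to the ether oxygen O8. On the other side of O8 stands C9, double-bonded to C2, and C2 bears the fluorophenyl ring. Now read the right side. C2-C1 forms and O8-C7 breaks. C9-O8 rises to a double bond, and C7-C3 rises to a double bond too. C2-C9 and C3-C1 each drop to a single bond. The reacting atoms C1, C3, C7, O8, C9 and C2 form a ring of six atoms.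

What would somebody make of that? The forecaster reasoned that the fluorophenyl ring would stabilise the reactant through conjugation with the C2-C9 double bond. It thought that the methyl group on C1 would stand in the way as C1 and C2 came together, and it expected both effects to add to the barrier. The same ring should favour partial radical or charge character at C2, and the forecaster judged that this would loosen the carbon-oxygen bond at the transition state. The methyl group was thought to stretch the forming C2-C1 distance. The forecaster concluded that the transition state would be central, and it guessed a figure for the barrier and for each of the two distances.

Now to the calculation, and to the bond that breaks. Computed, the carbon-oxygen bond runs from an O8-C7 distance of 1.43 Å at the reactant end of the path to an O8-C7 distance of 2.07 Å at the transition state. The forecast of 1.95 Å for O8-C7 turned out 0.12 Å too short, which counts as a hit. For the carbon-carbon bond, the calculation has a C2-C1 distance of 1.57 Å at the product end of the path and a C2-C1 distance of 2.52 Å at the transition state. The forecast of 2.25 Å for C2-C1 turned out 0.27 Å too short.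

Distances alone leave open how far each bond has come, so bond orders are the next thing to look at. Here, by bond order is meant the Wiberg bond order in the IAO basis, by charge the IAO charge, at B3LYP-D3(BJ)/def2-SVP. The two bonds that form and break have a bond order of 0.24 for C2-C1 at the transition state and a bond order of 0.32 for O8-C7. Around the ring lie a bond order of 1.46 for C9-O8 and a bond order of 1.46 for C7-C3. Next to them stand a bond order of 1.42 for C2-C9 and a bond order of 1.48 for C3-C1. C2-C1 has covered 25% of the way to its product bond order, and O8-C7 has covered 65% of the way to its product bond order. The two forming and breaking bonds have made 45% of their change in bond order on average. The blind forecast that the transition state would be central holds: this is a central transition state. The path runs in one stage. The ether oxygen carries a charge of -0.32 e on O8 at the reactant end of the path, and then a charge of -0.44 e on O8 at the transition state.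

Only the energies remain. Unless something else is named, an energy here is a free energy (harmonic, 1 M) at PBE0-D3(BJ)/def2-SVP on geometries from B3LYP-D3(BJ)/def2-SVP in the gas phase and a barrier is counted from the minimum at the reactant end of the path. For the step as a whole, the calculation arrives at a reaction energy of -9.1 kcal/mol between the minima at the two ends of the path, in free energy (harmonic, 1 M) at PBE0-D3(BJ)/def2-SVP//B3LYP-D3(BJ)/def2-SVP in the gas phase. For the climb itself it gives a 28.3 kcal/mol barrier above the minimum at the reactant end of the path, in free energy (harmonic, 1 M) at PBE0-D3(BJ)/def2-SVP//B3LYP-D3(BJ)/def2-SVP in the gas phase. The blind forecast of 28.0 kcal/mol for the barrier in free energy (harmonic, 1 M) above the minimum at the reactant end of the path at PBE0-D3(BJ)/def2-SVP//B3LYP-D3(BJ)/def2-SVP in the gas phase turned out 0.3 kcal/mol too low, which counts as a hit.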